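`CCS/[CH:8]=[CH:6]/[CH:9]=[CH2:5].C[C:7]#[C:2]C#N>>CCS[C@H:8]1[CH:6]=[CH:9][CH2:5][C:2](C#N)=[C:7]1C`

`C/[CH:8]=[CH:6]/[CH:9]=[CH2:5].C[C:7]#[C:2]C#N>>C[C@@H:8]1[CH:6]=[CH:9][CH2:5][C:2](C#N)=[C:7]1C`

The two reactions drawn here belong to one class: read from left to right, each is a Diels-Alder reaction with an alkyne as the dienophile.

Between the two reactions a single group changes: the ethylthio member carries an ethylthio group on C8 of the diene, where the methyl member carries a methyl group. Each diene is an open chain of four carbons, C5, C9, C6 and C8, with double bonds at C5-C9 and C6-C8, joined through the single bond C9-C6. C5 is a methylene end and C8 is the opposite end of the chain. The partner in both members is the same alkyne: C2 and C7 are joined by the triple bond, C2 carries a cyano group and C7 a methyl group. Two new bonds form, C5-C2 and C8-C7, and no bond is drawn as breaking. In the same step C9-C6 rises to a double bond, C5-C9 and C6-C8 each drop to a single bond, and C2-C7, triple in the alkyne, is a double bond in the product. The changed group sits directly on an atom that gains a bond: C8 is one end of C8-C7. Each product is a six-membered carbon ring, running C8, C6, C9, C5, C2, C7, with its double bonds at C9-C6 and C2-C7. C5 is a ring methylene between C9 and C2, and C8 is a ring carbon bearing one hydrogen and the changed group.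

The numbers compared are electronic energies at B3LYP-D3(BJ)/def2-SVP; two barriers that lie 1.0 kcal/mol or less apart count as too close to call; the two barriers have the same kind of zero: the separated molecules; no structure is optimised anew in the solvent model: the geometries are the gas-phase ones. In the gas phase the barrier is 17.5 kcal/mol for the ethylthio member and 18.7 kcal/mol for the methyl member; between the two lies a gap of 1.2 kcal/mol, the ethylthio member being the lower. In a conductor-like polarizable continuum model of acetonitrile, the ethylthio member has a barrier of 17.9 kcal/mol and the methyl member one of 18.4 kcal/mol; at 0.5 kcal/mol apart the two are too close to call. The barriers move by +0.4 kcal/mol for the ethylthio member and by -0.3 kcal/mol for the methyl member between the gas phase and the conductor-like model of acetonitrile; the gap, the methyl member's barrier less the ethylthio member's, goes from +1.2 kcal/mol to +0.5 kcal/mol: a move of 0.7 kcal/mol. Over 195 counted pairs, made of 214 reactions of this class, 0.7 kcal/mol is the median size of a barrier's move and 0.5 kcal/mol that of a gap's; eight of ten gaps move by 0.9 kcal/mol or less; of the 122 pairs whose gap is called in the gas phase, the order in the conductor-like model of acetonitrile is the same in 108, the reverse in none and too close to call in 14; this pair is among those counted. With a further pair of the class in view, the gap in the conductor-like model of acetonitrile is estimated as the gap in the gas phase, plus or minus 0.9 kcal/mol in eight cases of ten; the barriers themselves move somewhat further: 0.7 kcal/mol in the median against 0.5 kcal/mol, less than twice as far; how true the continuum model is lies outside these numbers. The gap of this pair moves by 0.7 kcal/mol, which lies within the 0.9 kcal/mol that covers eight cases of ten; the pair's order, called in the gas phase, comes too close to call in the conductor-like model of acetonitrile.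

How often such an estimate holds was counted on some computed cases of the class; for further cases it may hold less often.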